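Notes to self on the azide step. Start with who sits where in `C[N:5]=[N+:8]=[N-:6].C[C:3](C)=[CH:9]C1OCCO1>>C[N:5]1[N:8]=[N:6][C:3](C)(C)[C@@H:9]1C1OCCO1`. N5 carries the methyl group of the azide, and N6 at the other end carries no substituent. On the alkene, C3 carries two methyl groups. C9 carries one hydrogen and a five-membered ring with two oxygens, attached through the ring carbon that lies between those oxygens.

As drawn, from left to right, this step is a 1,3-dipolar cycloaddition of an azide to an alkene.

Reading the two sides: two bonds form, N5-C9 and N6-C3. C9-C3 drops to a single bond, and N5-N8 drops to a single bond. The product holds a five-membered ring made of N5, N8, N6, C3 and C9. The methyl-bearing nitrogen ends up on the carbon with the oxygen ring, and N6 ends up on the carbon with the two methyl groups. At the saddle point the reacting atoms form a ring of five atoms.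

The saddle point and the minima on both sides were optimised at B3LYP-D3(BJ)/def2-SVP. Every other level in these notes is a single point on those geometries. Open for now: how high is the barrier, how large is the reaction energy, and by how much do those two numbers differ from one level to the next?

Unless something else is named, an energy here is an electronic energy at B3LYP-D3(BJ)/def2-SVP in the gas phase and a barrier is counted from the separated molecules. The calculation gives a 12.4 kcal/mol barrier above the separated molecules, in electronic energy at B3LYP-D3(BJ)/def2-SVP in the gas phase. The step comes with a reaction energy of -33.5 kcal/mol between the separate, relaxed molecules of the two sides, in electronic energy at B3LYP-D3(BJ)/def2-SVP in the gas phase.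

Now hold the functional and swap the basis set. One single point yields a 12.3 kcal/mol barrier above the separated molecules, in electronic energy at B3LYP-D3(BJ)/6-31G(d)//B3LYP-D3(BJ)/def2-SVP in the gas phase. Beside it stands a reaction energy of -33.8 kcal/mol between the separate, relaxed molecules of the two sides, in electronic energy at B3LYP-D3(BJ)/6-31G(d)//B3LYP-D3(BJ)/def2-SVP in the gas phase. Set against B3LYP-D3(BJ)/def2-SVP, B3LYP-D3(BJ)/6-31G(d)//B3LYP-D3(BJ)/def2-SVP moves the barrier, counted from the separated molecules, by 0.1 kcal/mol: the two values count as about the same; both barriers are in electronic energy in the gas phase.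

The next single point brings an 18.2 kcal/mol barrier above the separated molecules, in electronic energy at B3LYP-D3(BJ)/def2-TZVP//B3LYP-D3(BJ)/def2-SVP in the gas phase. For the two sides there is a reaction energy of -24.7 kcal/mol between the separate, relaxed molecules of the two sides, in electronic energy at B3LYP-D3(BJ)/def2-TZVP//B3LYP-D3(BJ)/def2-SVP in the gas phase. Set against B3LYP-D3(BJ)/def2-SVP, B3LYP-D3(BJ)/def2-TZVP//B3LYP-D3(BJ)/def2-SVP raises the barrier, counted from the separated molecules, by 5.8 kcal/mol; both barriers are in electronic energy in the gas phase.

Change the functional now, keeping the basis set of the optimisation. That single point returns a 12.7 kcal/mol barrier above the separated molecules, in electronic energy at PBE0-D3(BJ)/def2-SVP//B3LYP-D3(BJ)/def2-SVP in the gas phase. The step then carries a reaction energy of -40.6 kcal/mol between the separate, relaxed molecules of the two sides, in electronic energy at PBE0-D3(BJ)/def2-SVP//B3LYP-D3(BJ)/def2-SVP in the gas phase. Set against B3LYP-D3(BJ)/def2-SVP, PBE0-D3(BJ)/def2-SVP//B3LYP-D3(BJ)/def2-SVP moves the barrier, counted from the separated molecules, by 0.3 kcal/mol: the two values count as about the same; both barriers are in electronic energy in the gas phase.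

One further functional remains, taken with two basis sets. The first of its single points has a 16.8 kcal/mol barrier above the separated molecules, in electronic energy at ωB97X-D/def2-SVP//B3LYP-D3(BJ)/def2-SVP in the gas phase. Its partner for the two sides is a reaction energy of -40.5 kcal/mol between the separate, relaxed molecules of the two sides, in electronic energy at ωB97X-D/def2-SVP//B3LYP-D3(BJ)/def2-SVP in the gas phase. Set against B3LYP-D3(BJ)/def2-SVP, ωB97X-D/def2-SVP//B3LYP-D3(BJ)/def2-SVP raises the barrier, counted from the separated molecules, by 4.4 kcal/mol; both barriers are in electronic energy in the gas phase.

Last comes the same functional on the other basis set, with a 22.6 kcal/mol barrier above the separated molecules, in electronic energy at ωB97X-D/def2-TZVP//B3LYP-D3(BJ)/def2-SVP in the gas phase. For the two sides I note a reaction energy of -32.2 kcal/mol between the separate, relaxed molecules of the two sides, in electronic energy at ωB97X-D/def2-TZVP//B3LYP-D3(BJ)/def2-SVP in the gas phase. Set against B3LYP-D3(BJ)/def2-SVP, ωB97X-D/def2-TZVP//B3LYP-D3(BJ)/def2-SVP raises the barrier, counted from the separated molecules, by 10.2 kcal/mol; both barriers are in electronic energy in the gas phase.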